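Which bonds have to be made and broken in `C[Si](C)(C)C[C:9]1=[CH:1][CH:2]=[CH:4][CH2:8][S:3]1>>C[Si](C)(C)C[C:9](/[CH:1]=[CH:2]\[CH:4]=[CH2:8])=[S:3]`? S3-C8 breaks, and no pair of atoms that is unbonded in the reactant gets a new bond.

The step drawn here, read from left to right, is a six-electron ring opening of a 2H-thiopyran, in which the bond from sulfur to the saturated ring carbon breaks, to an open-chain thiocarbonyl compound with a cis middle double bond.

What is the molecule on the left? It is a six-membered ring of S3, C9, C1, C2, C4 and C8. The ring holds two double bonds, C1-C9 and C4-C2, joined through C2-C1. C9 bears a trimethylsilylmethyl group and is bonded to S3. C8 carries two hydrogens and links S3 to C4.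

Which bond orders are redrawn? S3-C9 rises to a double bond. C8-C4 rises to a double bond. C2-C1 rises to a double bond. C4-C2 drops to a single bond. C1-C9 drops to a single bond.

What is the molecule on the right? It is an open chain of S3, C9, C1, C2, C4 and C8 with three double bonds. S3 is one end of the chain, with C9 as its one neighbour. C8 is the other end, a methylene end.

Both levels are run on one set of geometries, from B3LYP-D3(BJ)/def2-SVP; a reaction energy is the difference between the reactant and the product, each at its lowest located minimum; the comparison is of electronic energies in the gas phase.

This step's reaction energy is 17.7 kcal/mol at M06-2X/def2-TZVP and 18.5 kcal/mol at ωB97M-V/def2-TZVP; that is a shift of +0.8 kcal/mol.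

Over 290 counted steps of this class, the same change of level shifts the reaction energy by +1.4 kcal/mol in the median, by +0.8 kcal/mol to +1.7 kcal/mol in eight of ten; among those counted, this step lies at the lower end of that span.

As to a further step of the class, the class's rule gives its reaction energy at ωB97M-V/def2-TZVP as the one at M06-2X/def2-TZVP plus 1.4 kcal/mol; the margin is 0.6 kcal/mol, that span's farthest reach from its median; that margin is on the change of level alone.

On this step: 17.7 kcal/mol plus 1.4 kcal/mol gives 19.1 kcal/mol; at ωB97M-V/def2-TZVP the calculation gives 18.5 kcal/mol; 0.6 kcal/mol apart, inside the margin.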